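Which of the new carbon-carbon bonds is the shorter one at the transition state, the one at the amide end of the alkene or the one at the ring end?

Here is the step as drawn: `COc1cc2c(cc1OC)CCC(/[CH:5]=[CH:1]/C(=O)NCC(C)C)=C2.o1[cH:6][cH:9][cH:4][cH:8]1>>COc1cc2c(cc1OC)CCC([C@H:5]1[C@H:1](C(=O)NCC(C)C)[C@H:8]3O[C@@H:6]1[CH:9]=[CH:4]3)=C2`.

The drawing shows a Diels-Alder reaction.

Start with what sits where. In the substrate, C5 and C1 are the alkene carbons. C1 carries the amide carbonyl, and the amide nitrogen carries an isobutyl group. C5 carries a carbon of the dimethoxy-substituted ring system, and that ring carbon has a double bond of its own. In the furan, C6 and C8 are the carbons bonded to oxygen, each with one hydrogen, and C9 and C4 complete the ring.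

C5-C6 and C1-C8 form. C5-C1 becomes single. C6-C9 and C4-C8 drop to single bonds, and C9-C4 becomes a double bond. In the product, the furan oxygen bridges C6 and C8.

That leaves plain questions. How far apart are the new partners at the saddle point? How much double-bond character do the old bonds keep there? Which partner gives up electrons? How high is the barrier? The source of energies and geometries is a neural network potential named OrbMol v2. The potential was built to copy ωB97M-V with def2-TZVPD. A small network taught on similar steps at the potential's target DFT level corrected both geometries and energies.

In the calculation, C1-C8 in the transition structure, 2.14 Å, is longer than C5-C6, 2.05 Å. For comparison, the new bonds show a C5-C6 separation of 1.57 Å at the path's end and a C1-C8 distance of 1.57 Å in the path's last minimum.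

Now the bonds in detail. Bond orders (Wiberg) and charges stem from GFN2-xTB. The new bonds stand at a bond order of 0.40 for C5-C6 at the transition state and a bond order of 0.36 for C1-C8. The old alkene bond shows a bond order of 1.37 for C5-C1. Around the furan ring, the computed structure shows a bond order of 1.30 for C6-C9, a bond order of 1.56 for C9-C4 and a bond order of 1.31 for C4-C8.

Which partner gives electrons here? The furan has given up electron density at the saddle point, and the substrate has taken up electron density at the saddle point.

Now the energy. For this step, the zero is the complex of both partners, with gas-phase electronic energy.

How high is the barrier? The calculation gives a 28.9 kcal/mol barrier. The start is one located arrangement of the partners, in one conformer, which need not be the lowest.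

Where does the step finish? The reaction closes with a -2.0 kcal/mol reaction energy, from the first minimum to the last. The carbonyl group on the alkene lies under the diene (endo), and the other approach is not told here.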